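`c1coc([C:8]([O:2][CH2:4][CH:6]=[CH2:7])=[CH2:3])c1`

Start with the ring of atoms in which the bonds change: at the saddle point the reacting atoms O2, C8, C3, C7, C6 and C4 make a ring of six atoms, a boat. The step as drawn is `c1coc([C:8]([O:2][CH2:4][CH:6]=[CH2:7])=[CH2:3])c1>>c1coc([C:8](=[O:2])[CH2:3][CH2:7][CH:6]=[CH2:4])c1`. As drawn, from left to right, this step is a Claisen-type [3,3]-sigmatropic rearrangement of an allyl vinyl or allyl aryl ether, sulfide or amine.

Reading the left side atom by atom: the reactant is `[CH2:7]=[CH:6][CH2:4][O:2][C:8](=[CH2:3])c1ccco1`, an allyl vinyl ether whose vinyl part carries a furan ring. O2 is the ether oxygen, with C8 on one side and C4 on the other. C8 is double-bonded to C3. C4 is a methylene joined to C6, and C6 is double-bonded to C7. Note the open chain in the reactant: C3, C8, O2, C4, C6, C7, in that order, with C3 and C7 at its two ends and no bond between them.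

The product is `[CH2:4]=[CH:6][CH2:7][CH2:3][C:8](=[O:2])c1ccco1`, a ketone with the furan ring on the carbonyl carbon C8 and a four-carbon chain on the other side of it: C3, C7, C6, C4, ending in a terminal alkene.

Bond by bond: C3-C7 forms, and this is the new carbon-carbon bond. O2-C4 breaks, and this is the one bond lost. C8-O2 rises to a double bond, the carbonyl of the ketone. C4-C6 rises to a double bond as well, the alkene of the product. C3-C8 drops to a single bond, and C6-C7 drops to a single bond. Count check, leaving the furan aside: two double bonds in the chain on the left, two on the right, in new positions.

What sits on the reacting atoms: the one group beyond hydrogen is the furan ring, on C8, attached through the furan carbon next to the furan oxygen. C8 carries no hydrogen on either side. C3, C4 and C7 each carry two hydrogens, C6 carries one, and O2 carries nothing beyond its two neighbours in the reactant chain. The furan is a five-membered ring, drawn the same on both sides, and its oxygen is a different atom from O2.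

Counted from the minimum at the reactant end of the path, the energies are electronic, at B3LYP-D3(BJ)/def2-SVP in the gas phase; how far a bond has come is measured by the share made of its change in Wiberg bond order from end to end of the path. The step has a barrier of 27.4 kcal/mol and a reaction energy of -20.8 kcal/mol. At the saddle point C3-C7 measures 2.40 Å (bond order 0.30) and O2-C4 measures 1.94 Å (bond order 0.43). On the mean the two forming and breaking bonds have come 43% of their way at the saddle point; the 2,117 steps of its class computed alike show a median of 44%, eight of ten between 37% and 54%: this step lies inside that span. Halved at the median of their reaction energies, -16.3 kcal/mol, these steps show a median of 41% at the saddle points of the more downhill half and of 46% in the other half: in this class the bonds have come less far at the saddle points of the more downhill steps; this step is of the more downhill half. Beside two other classes computed alike, from the most downhill on, each with its median reaction energy and the median of how far the bonds have come at its saddle points: a 1,3-dipolar cycloaddition of a nitrile imine to an alkene, 273 steps: -56.0 kcal/mol, 23%; this step's class, 2,117 steps: -16.3 kcal/mol, 44%; a 1,5-electrocyclisation of a vinyldiazo compound to a 3H-pyrazole, 58 steps: -2.4 kcal/mol, 41%. At the more reliable ωB97M-V/def2-TZVP the median reaction energy for the 1,5-electrocyclisation of a vinyldiazo compound to a 3H-pyrazole would be about -9 kcal/mol in place of -2.4 kcal/mol.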